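Start with what sits on the reacting atoms, and keep this drawing in front of you: `COC(=O)C[n:9]1[n:8][c:1](C)[o:2][c:5]1=O>>COC(=O)C[N-:9][N+:8]#[C:1]C.O=[C:5]=[O:2]`. The step drawn here, read from left to right, is a loss of carbon dioxide from a 1,3,4-oxadiazol-2(3H)-one to a nitrile imine.

The reactant holds a five-membered ring. Walk it from N9: N8, C1, O2, C5, and back to N9. What sits on N9? A methylene group, and beyond it the methyl ester. What sits on C1? A methyl group. C5 is a carbonyl carbon, with a double bond to an oxygen outside the ring, and N8 carries no substituent.

On the right you find two molecules. One is the nitrile imine, an open chain with a formal positive charge on N8 and a formal negative charge on N9. The other is carbon dioxide, made of C5, O2 and the carbonyl oxygen. Which bonds are gone? C1-O2 breaks and N9-C5 breaks, and these two cuts open the ring and release C5 with O2. Is any pair of atoms newly joined? None is: every bond on the right links atoms already bonded on the left. C5-O2 rises to a double bond, and C1-N8 stands as a triple bond on the product side.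

The two levels differ in how the energy is computed, not in the structures: the geometries are those of B3LYP-D3(BJ)/def2-SVP; electronic energies in the gas phase are used throughout; each reaction energy is taken between the separate, relaxed molecules of the two sides. At B3LYP-D3(BJ)/def2-SVP this step's reaction energy is 48.3 kcal/mol; at B3LYP-D3(BJ)/def2-TZVP it is 41.4 kcal/mol; that is a shift of -6.9 kcal/mol. Among the 111 steps counted for this class, the median shift is -7.5 kcal/mol and eight of ten fall between -7.9 kcal/mol and -6.9 kcal/mol; this step is among those counted and lies at the upper end of that span. For a further step in this class, take 7.5 kcal/mol off the value at B3LYP-D3(BJ)/def2-SVP, and the result estimates that step's reaction energy at B3LYP-D3(BJ)/def2-TZVP, with a margin of 0.6 kcal/mol (how far that span reaches from its median); such a margin covers the move from one level to the other and says nothing of the error left at the second. This step by the rule: 48.3 kcal/mol less 7.5 kcal/mol comes to 40.8 kcal/mol, against 41.4 kcal/mol at B3LYP-D3(BJ)/def2-TZVP, a gap of 0.6 kcal/mol, inside the margin.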